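`C1CN(Cc2cnc3[c:7](CC)[c:4](ccc3c2)[NH:6][C:1](=[O:3])[c:5]2ccc(-c3ccc(F)cc3)cc2)CC1`

C1-N6 is the bond that moves, and your question was what it costs to turn it.

`C1CN(Cc2cnc3[c:7](CC)[c:4](ccc3c2)[NH:6][C:1](=[O:3])[c:5]2ccc(-c3ccc(F)cc3)cc2)CC1`

The step is a turn about the carbon-nitrogen bond in an N-aryl amide. Look at what hangs on each end of that bond: N6 carries H6 and the ring carbon C4, while C1 carries O3 and the benzene ring at C5. C4 belongs to a fused pair of aromatic rings, one of which holds a ring nitrogen, and its neighbour C7 carries an ethyl group. Out on the far edges sit a pyrrolidine ring, joined through a methylene link, and a fluorophenyl ring. C4 and H6 trade places: C4 is on the side of O3 at the outset, H6 at the finish. A neural network potential named OrbMol v2 gave both energies and geometries.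

A forecaster, shown only the drawing and the motion, reasoned that turning C1-N6 meant breaking the overlap between the nitrogen lone pair and the carbonyl. It judged that the finish pushed the bicyclic aryl group toward the benzoyl ring, where the two aromatic groups crowded each other and their dipoles aligned less favourably, leaving the end form higher even after some stacking of their faces. It placed the barrier below that of a simple alkyl amide, as the aryl group on nitrogen competed for the lone pair and the benzoyl ring donated into the carbonyl. It then weighed the ethyl group on C7, which twisted the fused rings out of the amide plane, restored some resonance and pushed the barrier up a little, while adding some crowding at the top that the perpendicular amide partly relieved. It set aside the pyrrolidine and fluorophenyl groups as too distant to matter much. At the top, it pictured the nitrogen turning pyramidal and its lone pair leaving conjugation, with C1-N6 stretching toward a single bond.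

Here is what the calculation found. The scale is gas-phase electronic energy, from the starting minimum. The turn meets a 13.1 kcal/mol barrier. One initial conformer lies behind the barrier. On the barrier the forecaster named 17.0 kcal/mol, which is 3.9 kcal/mol too high. Counted from the start, the final form is 1.8 kcal/mol higher. For the end minus the start the guess was 3.2 kcal/mol, 1.4 kcal/mol too high. The finish then faces a return barrier of 11.3 kcal/mol.

Now follow the path through the atoms you can label on the drawing. C1-N6 reads 1.45 Å at the top, against 1.37 Å at the outset and 1.37 Å at the finish. On the axis at the saddle point the forecaster gave 1.44 Å, which is 0.01 Å too short. The sum of the three bond angles at N6 moves from 359° through about 340° at the top to 359°. At the top C1-O3 comes to 1.20 Å; it is 1.21 Å at the outset and 1.22 Å at the finish. C1-C5 stands at 1.49 Å at the top, against 1.50 Å at the outset and 1.50 Å at the finish. The torsion O3-C1-N6-H6 is about 170° at the outset, 69° at the top and about 5° at the finish. The torsion O3-C1-N6-C4 passes from about 0° at the outset to -61° at the top and to about -160° at the finish. At the top both groups on N6 lean toward O3, one on each face of the carbonyl plane. The group joined through C4-N6 turns as well. At the outset the departure from flat about C4-N6 is about 25°, at the top about 35°, at the finish about 40°. A turn about C1-C5 comes with the motion. Only one of the two paths over the top was calculated. One last word on what these numbers stand on. The potential was trained to match ωB97M-V/def2-TZVPD.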